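Start from the drawing: `C/[N+:6]([CH2-:5])=[CH:4]\C.C[C:9]#[C:2]c1ccoc1>>C[N:6]1[CH2:5][C:2](c2ccoc2)=[C:9](C)[C@@H:4]1C`. That is the 3-furyl case. In the azomethine ylide `C/[N+:6]([CH2-:5])=[CH:4]\C`, C5 is a bare methylene end, C4 carries a methyl group, and N6 between them carries a methyl group too. In the alkyne `C[C:9]#[C:2]c1ccoc1`, C9 carries a methyl group and C2 carries the furan ring. Two bonds form, C4-C9 and C5-C2, and the product `C[C:9]1=[C:2](c2ccoc2)[CH2:5][N:6](C)[C@H:4]1C` has a five-membered ring made of N6, C4, C9, C2 and C5.

The one change sits in the furan. The 2-furyl alkyne `C[C:9]#[C:2]c1ccco1` is bonded to C2 through the ring carbon next to the oxygen. The 3-furyl alkyne `C[C:9]#[C:2]c1ccoc1` is bonded to C2 through a ring carbon with another carbon between it and the oxygen. Both members have the ring directly on C2, an atom that gains a bond, and the place of the oxygen in the ring is what varies.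

The forecaster reasoned that a 2-furyl group would be the more strongly conjugating attachment. It thought the oxygen lone pair would feed directly into the exocyclic bond. That conjugation should let the electron redistribution at C2 in the transition state spread over the furan. A 3-furyl group was thought to behave like a weakly conjugating aryl ring, with its oxygen mistakenly taken as cross-conjugated to the attachment point, though the two are linearly conjugated through a ring double bond. The forecaster concluded that the 2-furyl member would have the lower barrier, and it guessed a size for the gap.

The setting, unless another is named: electronic energy, ωB97M-V/def2-TZVP//B3LYP-D3(BJ)/def2-SVP, the gas phase, with a barrier measured from the separated molecules. On the direction of the effect, the blind forecast that the 2-furyl member would have the lower barrier holds: the barrier in electronic energy above the separated molecules at ωB97M-V/def2-TZVP//B3LYP-D3(BJ)/def2-SVP in the gas phase for the 2-furyl member, -1.2 kcal/mol, is lower than that for the 3-furyl member, 0.6 kcal/mol. The blind forecast of 1.2 kcal/mol for the gap by which the 2-furyl member would lie below the other, both barriers taken in electronic energy above the separated molecules at ωB97M-V/def2-TZVP//B3LYP-D3(BJ)/def2-SVP in the gas phase, came out 0.6 kcal/mol too small, which counts as a hit. Going from one member to the other, the barrier in electronic energy above the separated molecules at ωB97M-V/def2-TZVP//B3LYP-D3(BJ)/def2-SVP in the gas phase of the 3-furyl member lies 1.8 kcal/mol above that of the 2-furyl member.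

Now the two transition states, one at a time. Bond orders are Wiberg bond orders in the IAO basis and charges are IAO charges, at B3LYP-D3(BJ)/def2-SVP. The varied ring stands on C2. The bonds to ask about are C5-C2, then C4-C9. At the transition state of the 3-furyl member, C4-C9 and C5-C2 are about equally far along. C4-C9 and C5-C2 are about equally far along at the transition state of the 2-furyl member. The transition state is early in both members. Across the pair, the two members are about the same in the mean share of their change in bond order that the two forming bonds have made, the charge on C4, the charge on C5, the charge on C2 and the synchronicity, all at the transition state.

C9, the alkyne carbon with the methyl group, still needs a look: the two saddle points show a charge of -0.07 e on C9 at the transition state of the 3-furyl member and a charge of -0.05 e on C9 at the transition state of the 2-furyl member.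

Next, where the step ends, in the closed ring: the reaction energy in electronic energy between the separate, relaxed molecules of the two sides at ωB97M-V/def2-TZVP//B3LYP-D3(BJ)/def2-SVP in the gas phase for the 3-furyl member, -90.3 kcal/mol, is higher than that for the 2-furyl member, -92.8 kcal/mol. Back to the barriers, now at the level of the geometries: the barrier in electronic energy above the separated molecules at B3LYP-D3(BJ)/def2-SVP in the gas phase for the 2-furyl member, -3.6 kcal/mol, is lower than that for the 3-furyl member, -1.7 kcal/mol.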